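A cyano group and a phenyl group stand next to the reacting atoms in this step: `N#C[C:3]1=[CH:7][C@@H:5]2[C:8](c3ccccc3)=[CH:10][C@H:2]1[CH2:4][CH2:9]2>>N#C[c:3]1[cH:2][cH:10][c:8](-c2ccccc2)[cH:5][cH:7]1.[CH2:9]=[CH2:4]`.

As drawn, from left to right, this step is a retro-Diels-Alder loss of an alkene from a bicyclooctadiene to an arene.

What does the left side hold? It holds one bicyclic molecule with two bridgeheads, C2 and C5, each bearing one hydrogen. Three two-carbon bridges link these bridgeheads. The bridge of C3 and C7 holds a double bond, with the cyano group on C3, the bridge atom bonded to C2. The bridge of C8 and C10 holds a double bond as well, with the phenyl group on C8, the bridge atom bonded to C5. The third bridge, of C4 and C9, is saturated: two methylene groups with no substituent.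

Which bonds are gone on the right? Two bonds break, C2-C4 and C5-C9. Each is a single bond between a bridgehead and a methylene carbon.

What is new on the right? No bond joins two atoms that were apart on the left. C4-C9 rises to a double bond, and these two carbons make up ethene, the smaller product.

What becomes of the remaining six carbons? C2, C3, C7, C5, C8 and C10 make up a six-membered ring on the left and the benzene ring of the larger product on the right. C2 and C5 are stereocentres on the left and plain ring carbons on the right. On that benzene ring the cyano group and the phenyl group stand para to each other.

The level is B3LYP-D3(BJ)/def2-SVP in the gas phase, for geometries and harmonic frequencies too; for both reaction energies the reactant side's energy is taken off the product side's: a difference between the separate, relaxed molecules of the two sides; throughout this class one molecule becomes two; free energies are for ideal gases at 298.15 K, each species at 1 atm.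

The correction of this step is -16.1 kcal/mol: its reaction energy is 0.9 kcal/mol in electronic energy and -15.2 kcal/mol in free energy.

The entropy term alone comes to -12.9 kcal/mol: two molecules move and turn freely where one did, and what was vibration is now free motion; beside the entropy term stands -3.2 kcal/mol of zero-point energy and thermal enthalpy.

Over 8,144 computed steps of every class in which one molecule becomes two (up to 24 non-hydrogen atoms), the median correction is -15.1 kcal/mol, four in five from -17.1 kcal/mol to -13.3 kcal/mol; a step of an unknown class can go by this: take 15.1 kcal/mol off its electronic reaction energy, give or take 2.0 kcal/mol. The margin is too narrow for some kinds of splitting, though, which take off about 18 kcal/mol.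

-16.5 kcal/mol is the median correction of 149 counted steps of this one class; four in five of them lie from -17.0 kcal/mol to -15.8 kcal/mol; this step's own correction lies inside that range.

On a further step of the class the estimate of the reaction energy in free energy is its electronic reaction energy less 16.5 kcal/mol, give or take 0.7 kcal/mol (how far that range reaches from its median); a margin here is on the correction alone, not on the reaction energy's own accuracy.

The coarser rule, worked on this step, gives -14.2 kcal/mol where the calculation has -15.2 kcal/mol: 1.0 kcal/mol apart, inside the coarser rule's margin of 2.0 kcal/mol.

The class's rule yields 0.9 kcal/mol less 16.5 kcal/mol, that is -15.6 kcal/mol, and leaves 0.4 kcal/mol to the computed -15.2 kcal/mol: inside the class's margin of 0.7 kcal/mol; of the two the class's rule lands nearer.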